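Which groups sit on the reacting atoms? The reaction as drawn is `C[c:6]1[n:4][cH:9][cH:7][n:10][n:2]1.CC(=O)[C:8](C)=[CH2:11]>>CC(=O)[C@@:8]1(C)[C@H:7]2[CH:9]=[N:4][C@:6](C)([N:2]=[N:10]2)[CH2:11]1`. The ring partner, `C[c:6]1[n:4][cH:9][cH:7][n:10][n:2]1`, has six ring atoms, three nitrogens and three carbons. C6 carries a methyl group and has a nitrogen on each side, N2 and N4. C7 carries a hydrogen and is bonded to N10 and C9. C9 also carries a hydrogen and is bonded to N4. In the open-chain partner, `[CH2:11]=[C:8](C)C(C)=O`, C8 carries a methyl group and an acetyl group, and C11, at the other end of the carbon-carbon double bond, is a methylene end.

Which atoms are joined? C6 and C7 are parted by two ring atoms on each path round the ring: N4 and C9 on one path, N2 and N10 on the other. In the product C6 is bonded to C11 and C7 is bonded to C8. The ring carbon with the methyl group is thus joined to the methylene end, and the ring carbon with the hydrogen is joined to the carbon with the acetyl group.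

What does the product look like? C6 and C7 are now bridgeheads, linked by three bridges of two atoms each: N2 and N10, N4 and C9, C11 and C8. C6 has four neighbours, the methyl carbon, N2, N4 and C11. C8 also has four, the methyl carbon, the acetyl carbon, C7 and C11. The carbon-oxygen double bond of the acetyl group is drawn the same on both sides. No atom leaves in this step, and the product holds every atom of both partners.

How high is the saddle point between these structures? Each number in a solvent rests on single points at the gas-phase geometries, in electronic energy at B3LYP-D3(BJ)/def2-SVP, and is set against the gas phase; the barrier is counted from the complex of the two partners; up to 0.5 kcal/mol counts as about the same. The calculation finds a barrier of 25.4 kcal/mol in the gas phase.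

The conductor-like model lowers the barrier by 2.3 kcal/mol in acetonitrile and lowers it by 1.2 kcal/mol in toluene. SMD lowers the barrier by 2.0 kcal/mol in acetonitrile and leaves it unchanged to the tenth of a kcal/mol in toluene: the second counts as about the same as in the gas phase. For toluene SMD leaves the barrier 1.2 kcal/mol above the conductor-like model's, the larger of the two gaps between the models.

By charge is meant the IAO charge. The labelled atoms are the six ring atoms N2, N4, C6, C7, C9 and N10 and the two carbons of the double bond, C8 and C11: C6-C11 and C7-C8 form, C11-C8, C6-N2, N10-C7, C6-N4 and C9-C7 drop to a single bond, and N2-N10 and N4-C9 rise to a double bond. Signs aside, the labelled atoms bear about as much charge at the transition state as at the reactant end of the path. Of every 100 steps computed alike whose labelled atoms bear about as much charge, signs aside, at the transition state, acetonitrile in the conductor-like model lowers the barrier in 48, leaves it about the same in 35 and raises it in 17: this step is one of the 48 with the lower barrier; in SMD acetonitrile lowers this step's barrier.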